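Student: How high does the barrier come out when the amine nitrogen and the carbonyl oxygen of this amino acid swap places around four atoms, and what does the saddle point look like?

Tutor: Let us begin with somebody who saw only the drawings. The forecaster pictured a single exchange around a small cycle of four reacting atoms. It reasoned that a displacement at a saturated carbon would want the entering and the departing atom on opposite sides. The forecaster thought that here both would have to sit on the same side of that carbon, since both are tied to the carboxyl carbon. It reasoned that such an arrangement would keep the changing bonds out of good alignment, so a very costly climb was expected. The forecaster judged that the amine would be a middling nucleophile, and it judged that the hydroxyl group would deactivate the carboxyl carbon. The forecaster thought the balance between the two sides would be close to even, and it concluded that the transition state should therefore be central. The breaking bond to nitrogen was expected to be stretched, and the forming bond to nitrogen was expected to be a little shorter than that.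

Now the drawings themselves. The reactant is `CC(C[CH2:6][NH:9]C)[C:2](O)=[O:5]` and the product is `CC1C[CH2:6][O:5][C:2]1(O)[NH:9]C`. Between these two pictures N9-C2 forms, C6-O5 forms and C6-N9 breaks. C2-O5 drops to a single bond. The four atoms N9, C2, O5 and C6 make up the ring of the transition state. In the product O5 is a ring atom, and C2 carries the hydroxyl group, N9 and O5.

What does the geometry look like? The calculation places N9-C2 at 1.51 Å and C6-O5 at 2.26 Å and C6-N9 at 2.23 Å at the transition state. Before reading any bond orders, a word on what they mean: charges are IAO charges and bond orders are Wiberg bond orders in the IAO basis, at B3LYP-D3(BJ)/def2-SVP on the data set's geometries. On nitrogen's new bond and on oxygen's new bond: N9-C2 has made 85% of its change in bond order at the transition state, and C6-O5 has made 36% of its change in bond order. For the bond that breaks, C6-N9 has made 64% of its change in bond order. As an overall figure, on average the three forming and breaking bonds stand at 62% of their change in bond order. The calculation also gives C2-O5 with a bond order of 1.15, along with a synchronicity of 0.79 at the transition state.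

Next the energies, and a convention comes with them: energies are given in electronic energy at B3LYP-D3/TZVP in the gas phase, unless something else is named, and a barrier is counted from the reactant as the data set optimised it on its own. The energies are the RGD1 data set's own, at B3LYP-D3/TZVP; the set assigned the saddle point to this reaction with a trained classifier and reports no path followed from it at a DFT level; bond orders and charges are ours, at B3LYP-D3(BJ)/def2-SVP on the data set's geometries. For the forward direction the calculation gives a barrier of 82.4 kcal/mol in electronic energy at B3LYP-D3/TZVP in the gas phase (above the reactant as the data set optimised it on its own). Between the two sides it gives a reaction energy in electronic energy at B3LYP-D3/TZVP in the gas phase (between the molecules of the two sides, each as the data set optimised it on its own) that comes to 15.2 kcal/mol. At this level the calculation makes the reaction more uphill than the near-even balance that was forecast. For the way back it gives a reverse barrier in electronic energy at B3LYP-D3/TZVP in the gas phase (above the product as the data set optimised it on its own) that comes to 67.2 kcal/mol.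

Now we can go through the items one at a time. On the height of the climb: the blind forecast of 58.0 kcal/mol for the barrier in electronic energy at B3LYP-D3/TZVP in the gas phase (above the reactant as the data set optimised it on its own) lies 24.4 kcal/mol under the calculated value. On where the saddle point stands between the two sides: the blind forecast that the transition state would be central does not hold: the saddle point is late. On the forming bond to nitrogen: the blind forecast of 1.95 Å for N9-C2 at the transition state is 0.44 Å longer than the calculated value. On the breaking bond to nitrogen: the forecast of 2.05 Å for C6-N9 is 0.18 Å shorter than the calculated value.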